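Across `CC(=O)[N-:3]/[N+:8](C)=[N:5]/C.C[CH:9]=[CH2:6]>>CC(=O)[N:3]1[N:8](C)[N:5](C)[CH2:6][C@H:9]1C`, two bonds have to be made, N5-C6 and N3-C9, while N5-N8 and C6-C9 each drops to a single bond. The step drawn here, read from left to right, is a 1,3-dipolar cycloaddition of an azimine to an alkene. The left side holds two molecules. The azimine is an open chain of three nitrogen atoms: N3 carries an acetyl group and the formal negative charge, the middle atom N8 carries a methyl group and the formal positive charge, and N5 carries a methyl group as well. The alkene is propene, with a methyl group and one hydrogen on C9 and two hydrogens on the terminal carbon C6. The right side holds one molecule, a neutral triazolidine, whose five-membered ring contains three adjacent nitrogen atoms and two carbon atoms. The new bond N5-C6 joins the methyl-bearing end of the azimine to the methylene end of the alkene. The new bond N3-C9 joins the acetyl-bearing end to the carbon that carries the methyl group. The formal charges on N3 and N8 are absent from the product. There, C6 is a ring methylene, and C9 is a stereocentre drawn with one defined configuration.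

A reaction energy is the difference between the separate, relaxed molecules of the two sides; one set of geometries, optimised at B3LYP-D3(BJ)/def2-SVP, serves both levels; the energies are electronic, in the gas phase. This step's reaction energy is -50.3 kcal/mol at B3LYP-D3(BJ)/def2-SVP and -52.2 kcal/mol at ωB97M-V/def2-TZVP; that is a shift of -1.9 kcal/mol. In this class, with 232 steps counted, the median shift is -1.5 kcal/mol and eight of ten fall between -2.9 kcal/mol and -0.2 kcal/mol; among those counted, this step lies inside that span. Given a further step of the class, the reaction energy at ωB97M-V/def2-TZVP is estimated as the one at B3LYP-D3(BJ)/def2-SVP less 1.5 kcal/mol, with a margin of 1.4 kcal/mol (how far the span above reaches from its median); the margin is on the shift between the two levels alone, not on how accurate either level is. Applied to this step, the rule turns -50.3 kcal/mol into -51.8 kcal/mol (less 1.5 kcal/mol); at ωB97M-V/def2-TZVP the calculation gives -52.2 kcal/mol; the difference, 0.4 kcal/mol, is inside the margin.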